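The allyl member: `C=CC[N:1]=[N+:4]=[N-:9].C[C:8]([N+](=O)[O-])=[CH2:5]>>C=CC[N:1]1[N:4]=[N:9][C@:8](C)([N+](=O)[O-])[CH2:5]1`. The methyl member: `C[N:1]=[N+:4]=[N-:9].C[C:8]([N+](=O)[O-])=[CH2:5]>>C[N:1]1[N:4]=[N:9][C@:8](C)([N+](=O)[O-])[CH2:5]1`.

The two reactions drawn here belong to one class: read from left to right, each is a 1,3-dipolar cycloaddition of an azide to an alkene.

The allyl member and the methyl member differ at one position: the group on N1 of the azide is an allyl group in the allyl member and a methyl group in the methyl member. N1 gains a bond in the reaction, and the changed group sits directly on that atom. The allyl group is joined to N1 through its methylene carbon, and its own carbon-carbon double bond lies beyond that carbon, unlabelled and unchanged in the drawing. In each member the azide is a chain of three nitrogens: N1 bears the group, N4 stands in the centre and N9 at the end. The other molecule is the same in both members: a propene with a nitro group on its internal carbon. That carbon is C8, which also carries a methyl group, and C5 is the methylene end. Two bonds form in both reactions, N1-C5 and N9-C8. No bond breaks as drawn, and C5-C8 and N1-N4 each drop to a single bond. Each product is a triazoline, a five-membered ring running through N1, N4, N9, C8 and C5, with a double bond drawn between N4 and N9. In that ring C8 is a stereocentre bearing the methyl and nitro groups, and C5 is a methylene carbon next to N1. The allyl product keeps its carbon-carbon double bond outside the ring.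

The barriers are told in electronic energy, in the gas phase; both levels are asked on one set of geometries, optimised at B3LYP-D3(BJ)/def2-SVP; either member's barrier starts from the separated molecules; which barrier is the lower is said only for gaps over 1.0 kcal/mol. The allyl member comes to a barrier of 8.3 kcal/mol at B3LYP-D3(BJ)/def2-SVP, the methyl member to one of 10.1 kcal/mol: the two lie 1.8 kcal/mol apart, and the allyl member has the lower barrier. The allyl member's barrier stands at 15.5 kcal/mol and the methyl member's at 15.2 kcal/mol at ωB97M-V/def2-TZVP, a gap of 0.3 kcal/mol: too close to call. The allyl member's barrier moves by +7.2 kcal/mol from B3LYP-D3(BJ)/def2-SVP to ωB97M-V/def2-TZVP, the methyl member's by +5.1 kcal/mol: the gap (the methyl member's barrier less the allyl member's) goes from +1.8 kcal/mol to -0.3 kcal/mol and so moves by 2.1 kcal/mol. Taking the counted pairs of the class together, 490 pairs of 505 reactions, a barrier's move has a median size of 6.2 kcal/mol, a gap's move one of 0.4 kcal/mol, and eight of ten gaps move by no more than 0.8 kcal/mol; where the gap is called at B3LYP-D3(BJ)/def2-SVP, in 278 pairs, the order holds at ωB97M-V/def2-TZVP in 240, turns in none and is too close to call in 38; this pair is among those counted. With a further pair of the class in view, what the gap is at B3LYP-D3(BJ)/def2-SVP serves as the estimate at ωB97M-V/def2-TZVP, and 0.8 kcal/mol is what eight of ten keep within; the barriers themselves move at least twice as far: 6.2 kcal/mol in the median against 0.4 kcal/mol; these numbers are on the change of level alone, not on how true either level is. Worked on this pair: a move of 2.1 kcal/mol, beyond the 0.8 kcal/mol that eight of ten keep; and the order that is called at B3LYP-D3(BJ)/def2-SVP cannot be called at ωB97M-V/def2-TZVP.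

How often such an estimate holds was counted on some computed cases of the class; for further cases it may hold less often.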